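Two bonds change in this step, `C1CN[C@@H]1COc1c[n:6]cc(CN)c1.c1c(ccc(c1)F)[CH2:2][Br:1]>>NCc1c[n+:6]([CH2:2]c2ccc(F)cc2)cc(OC[C@@H]2CCN2)c1.[Br-:1]`: N6-C2 forms and C2-Br1 breaks. The step is an SN2 attack on an alkyl halide by a pyridine-type ring nitrogen. What sits on the reacting atoms? C2 is a methylene carbon carrying Br1 and a fluorinated benzene ring. N6 is a ring nitrogen with a ring carbon on each side. Its ring also bears an aminomethyl group and an ether arm ending in a four-membered ring. The substrate holds three nitrogens, and the drawn step uses N6 alone.

Take the lengths on each side of the step. In the fluorobenzyl bromide you have C2-Br1 of length 1.96 Å at the reactant end of the path, and in the product you have an N6-C2 distance of 1.50 Å at the path's product end. What does the saddle point look like? The optimised structure shows N6-C2 of length 1.95 Å and C2-Br1 at 2.58 Å at the saddle. And the angle at C2 there? You read N6-C2-Br1 at 163° at the saddle point.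

One note before you go on: the charges and the Wiberg bond orders are those of GFN2-xTB. How far has each bond changed at the transition state? You find an N6-C2 bond order of 0.36 in the transition structure and a C2-Br1 bond order of 0.44.

N6 bears a formal positive charge in the product, and Br1 is a bromide anion. Where does the charge stand at the transition state? For the two partners, the substrate has given up charge at the saddle point, and the fluorobenzyl bromide has taken up charge at the transition state.

One question remains: how high does the barrier lie? Behind both energies and geometries stands OrbMol v2, which is a neural network potential. For the height, counting starts at the separated molecules, in gas-phase electronic energy, except where stated. The calculation gives this step a 21.6 kcal/mol barrier. The path started from a single initial conformer. The potential approximates ωB97M-V with def2-TZVPD.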